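Looking at `n1cnc(N)c2c1n(c(Cc1cc(c(c(c1)OC)OC)OC)n2)CCC[C:5]#[CH:8].C1CC([N:3]=[N+:4]=[N-:2])CCC1>>n1c(n(CCC[c:5]2[cH:8][n:3](C3CCCCC3)[n:4][n:2]2)c2ncnc(c21)N)Cc1cc(OC)c(c(OC)c1)OC`, the forecaster thought that both new bonds would form in one step.

What can be read off the drawing? In the substrate C5 and C8 are joined by a triple bond. C8 bears the hydrogen, and C5 bears a chain of three methylene groups that runs to a ring nitrogen. In the cyclohexyl azide N3 bears the ring, and N2 is the terminal nitrogen. Two bonds form, C8-N3 and C5-N2. The product has a five-membered triazole ring.

How high should the barrier be? The forecaster reasoned that neither partner was electronically activated. It reasoned that the alkyne carried only a simple alkyl chain, because the purine and the trimethoxybenzyl group were too remote to polarise it. The forecaster judged the azide to be a plain secondary alkyl azide. The barrier should then be that of an unactivated pair. The forecaster expected the cost to come from bending both partners out of their linear shapes, and it expected early bonding to repay this only in part.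

How should the two new bonds compare at the saddle point? The forecaster expected mild asynchrony. It reasoned that N3 would carry the larger share of the azide's highest occupied orbital. The forecaster reasoned that C8 was the unsubstituted alkyne terminus. The forecaster expected C8-N3 to be the shorter bond for these reasons, despite the cyclohexyl group on N3. The forecaster expected C5-N2 to be the longer bond, with an alkyl-substituted carbon and a terminal nitrogen.

Now the calculation. In kind, the step is a cycloaddition of an azide to a terminal alkyne that gives the 1,4-triazole. OrbMol v2 (a neural network potential) provided geometries and energies. The potential was trained to match ωB97M-V/def2-TZVPD. A small network taught on like steps at the potential's target DFT level corrected both geometries and energies. The measure is gas-phase electronic energy, from the two partners' complex.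

How high does the barrier lie? The calculation shows a barrier of 22.0 kcal/mol. The blind guess of 22.0 kcal/mol for the barrier turned out right to the printed digit. The step as a whole comes with an energy change of -71.6 kcal/mol between the minima at either end. The start is one located arrangement of the partners, in one conformer, which need not be the lowest.

How far have the bonds changed? GFN2-xTB supplied charges and Wiberg bond orders. The two new bonds carry a bond order of 0.26 for C8-N3 in the transition structure and a bond order of 0.27 for C5-N2. The alkyne carbons show a bond order of 2.58 for C8-C5. Across the azide nitrogens the computed structure has a bond order of 1.46 for N3-N4 and a bond order of 2.08 for N4-N2.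

And the lengths of the new bonds? The product supplies the scale, with C8-N3 of length 1.35 Å in the path's last minimum and C5-N2 at 1.36 Å at the end of the path. The calculation gives C8-N3 of length 2.14 Å in the transition state. The guess of 2.05 Å for C8-N3 was 0.09 Å too short. Its partner on the terminal nitrogen comes with C5-N2 measuring 2.13 Å at the saddle point. The forecast of 2.20 Å for C5-N2 lay 0.07 Å too long.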